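I start with the drawing: `CO[c:9]1[cH:2][cH:5]o[cH:1]1.N#Cc1cccc([CH:6]=[O:8])c1>>CO[C:9]1=[CH:2][C@@H:5]2O[C@H:1]1[O:8][C@H:6]2c1cccc(C#N)c1`. The left ring is a furan of five ring atoms. Its ring oxygen sits between C1 and C5, and each of those two carbons carries a hydrogen. C9 carries the methoxy group and stands next to C1 and C2. On the other molecule, C6 is the aldehyde carbon and O8 is its oxygen. C6 sits on a benzene ring that also carries a cyano group.

Now I read off the bonds. C5-C6 forms. C1-O8 forms. C6-O8 drops to a single bond. C2-C9 rises to a double bond. C5-C2 and C9-C1 each drop to a single bond. The step drawn here, read from left to right, is a hetero-Diels-Alder reaction of a diene with a heterodienophile.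

The saddle point and the minima on both sides were optimised at B3LYP-D3(BJ)/def2-SVP in the gas phase. Every other level here is a single point on those geometries. At the saddle point the reacting atoms form a ring of six atoms: C5, C2, C9, C1, O8 and C6. The shape there is exo.

I have three open questions. How high is the barrier at each level? What is the reaction energy at each? How far does each barrier stand from the value at the geometry's own level?

Unless something else is named, an energy here is an electronic energy at B3LYP-D3(BJ)/def2-SVP in the gas phase and a barrier is counted from the separated molecules. The calculation gives a 22.6 kcal/mol barrier above the separated molecules, in electronic energy at B3LYP-D3(BJ)/def2-SVP in the gas phase. I take the levels name by name. The next one brings a 25.7 kcal/mol barrier above the separated molecules, in electronic energy at B3LYP-D3(BJ)/def2-TZVP//B3LYP-D3(BJ)/def2-SVP in the gas phase. Then I turn to the second functional name, which assigns the saddle point a 23.5 kcal/mol barrier above the separated molecules, in electronic energy at ωB97X-D/def2-SVP//B3LYP-D3(BJ)/def2-SVP in the gas phase. Its partner level assigns a 26.3 kcal/mol barrier above the separated molecules, in electronic energy at ωB97X-D/def2-TZVP//B3LYP-D3(BJ)/def2-SVP in the gas phase. The remaining level shows a 23.4 kcal/mol barrier above the separated molecules, in electronic energy at M06-2X/6-311+G(d,p)//B3LYP-D3(BJ)/def2-SVP in the gas phase.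

What about the two ends of the path? I begin again with the geometry's own level, which yields a reaction energy of 2.6 kcal/mol between the separate, relaxed molecules of the two sides, in electronic energy at B3LYP-D3(BJ)/def2-SVP in the gas phase. Its partner level yields a reaction energy of 6.2 kcal/mol between the separate, relaxed molecules of the two sides, in electronic energy at B3LYP-D3(BJ)/def2-TZVP//B3LYP-D3(BJ)/def2-SVP in the gas phase. The second functional name comes with a reaction energy of -2.2 kcal/mol between the separate, relaxed molecules of the two sides, in electronic energy at ωB97X-D/def2-SVP//B3LYP-D3(BJ)/def2-SVP in the gas phase. Its partner level comes with a reaction energy of 0.8 kcal/mol between the separate, relaxed molecules of the two sides, in electronic energy at ωB97X-D/def2-TZVP//B3LYP-D3(BJ)/def2-SVP in the gas phase. The remaining level closes the list with a reaction energy of -2.4 kcal/mol between the separate, relaxed molecules of the two sides, in electronic energy at M06-2X/6-311+G(d,p)//B3LYP-D3(BJ)/def2-SVP in the gas phase.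

Now I return to the barriers and keep the same order of levels. For the first comparison, set against B3LYP-D3(BJ)/def2-SVP, B3LYP-D3(BJ)/def2-TZVP//B3LYP-D3(BJ)/def2-SVP raises the barrier, counted from the separated molecules, by 3.1 kcal/mol; both barriers are in electronic energy in the gas phase. For the second, set against B3LYP-D3(BJ)/def2-SVP, ωB97X-D/def2-SVP//B3LYP-D3(BJ)/def2-SVP moves the barrier, counted from the separated molecules, by 0.9 kcal/mol: the two values count as about the same; both barriers are in electronic energy in the gas phase. For the third, set against B3LYP-D3(BJ)/def2-SVP, ωB97X-D/def2-TZVP//B3LYP-D3(BJ)/def2-SVP raises the barrier, counted from the separated molecules, by 3.7 kcal/mol; both barriers are in electronic energy in the gas phase. For the fourth, set against B3LYP-D3(BJ)/def2-SVP, M06-2X/6-311+G(d,p)//B3LYP-D3(BJ)/def2-SVP moves the barrier, counted from the separated molecules, by 0.8 kcal/mol: the two values count as about the same; both barriers are in electronic energy in the gas phase. Outside that comparison, ωB97M-V/def2-TZVP, which benchmarks usually find more accurate, gives this step a reaction energy of -2.9 kcal/mol on the same geometries. In electronic energy the step is therefore downhill, not uphill.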